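`C[C:6](C)=[N+:7]=[N-:1].Fc1ccccc1C[C:5]#[CH:4]`

In both reactions the same diazo compound, `C[C:6](C)=[N+:7]=[N-:1]`, meets a terminal alkyne, and the same two bonds form: C6-C5 and N1-C4. For the 2-fluorophenyl member the whole step is `C[C:6](C)=[N+:7]=[N-:1].Fc1ccccc1C[C:5]#[CH:4]>>C[C:6]1(C)[N:7]=[N:1][CH:4]=[C:5]1Cc1ccccc1F`. In each member the reacting atoms form a ring of five atoms at the transition state.

What differs? In both alkynes a methylene is attached to C5, and the change sits on that methylene: it carries a 2-fluorophenyl group in one member and a (methoxycarbonyl)methyl group in the other. The changed group is therefore one carbon away from C5, an atom that gains a bond. Two things have to be known. Does a change at that remove reach the barrier at all? And does it touch the bond at C5 in a different way from the bond at C4?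

The barrier comes first. What follows is electronic energy at ωB97M-V/def2-TZVP on geometries from B3LYP-D3(BJ)/def2-SVP in the gas phase, with each barrier counted from the complex of the two partners, wherever nothing else is named. The calculation gives a 19.0 kcal/mol barrier in electronic energy above the complex of the two partners at ωB97M-V/def2-TZVP//B3LYP-D3(BJ)/def2-SVP in the gas phase for the 2-fluorophenyl member. The other member comes to an 18.0 kcal/mol barrier in electronic energy above the complex of the two partners at ωB97M-V/def2-TZVP//B3LYP-D3(BJ)/def2-SVP in the gas phase for the (methoxycarbonyl)methyl member. Between the two, the barrier in electronic energy above the complex of the two partners at ωB97M-V/def2-TZVP//B3LYP-D3(BJ)/def2-SVP in the gas phase of the 2-fluorophenyl member lies 1.1 kcal/mol above that of the (methoxycarbonyl)methyl member.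

The transition states come next, and a definition has to stand ahead of them: by bond order is meant the Wiberg bond order in the IAO basis, by charge the IAO charge, at B3LYP-D3(BJ)/def2-SVP. Where on the path does the saddle point stand? The transition state is early in both members. Start with the new bond at the carbon that carries the chain: how long is C6-C5 in each member? C6-C5 at the transition state of the (methoxycarbonyl)methyl member, 2.30 Å, is shorter than that bond at the transition state of the 2-fluorophenyl member, 2.34 Å. And the bond at the carbon that carries hydrogen? N1-C4 at the transition state of the 2-fluorophenyl member, 2.26 Å, is shorter than that bond at the transition state of the (methoxycarbonyl)methyl member, 2.30 Å. Have the reacting atoms taken up different charges? The two members are about the same in the charge on C6, the charge on N1, the charge on C5 and the charge on C4, all at the transition state.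

Where does the step end? Each product is a five-membered ring, here `CC1(C)N=NC=C1Cc1ccccc1F` for the 2-fluorophenyl member. The reaction energy in electronic energy between the minima at the two ends of the path at ωB97M-V/def2-TZVP//B3LYP-D3(BJ)/def2-SVP in the gas phase for the (methoxycarbonyl)methyl member, -55.3 kcal/mol, and that for the 2-fluorophenyl member, -54.7 kcal/mol, are about the same.

One check remains: what becomes of the two barriers at the level that produced the geometries? Here one finds a 17.0 kcal/mol barrier in electronic energy above the complex of the two partners at B3LYP-D3(BJ)/def2-SVP in the gas phase for the 2-fluorophenyl member. Beside it stands a 17.4 kcal/mol barrier in electronic energy above the complex of the two partners at B3LYP-D3(BJ)/def2-SVP in the gas phase for the (methoxycarbonyl)methyl member.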